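What sits on the reacting atoms of these two molecules? The reaction as drawn is `C=CC[N+:3](=[CH2:8])[O-:9].C/[CH:5]=[CH:4]/C(F)(F)F>>C=CC[N:3]1[CH2:8][C@H:5](C)[C@@H:4](C(F)(F)F)[O:9]1`. As drawn, from left to right, this step is a 1,3-dipolar cycloaddition of a nitrone to an alkene.

Which groups does the nitrone carry? Its N3 bears an allyl group and a formal positive charge, and it is double-bonded to C8 and singly bonded to O9. C8 is a methylene end with two hydrogens, and O9 bears the formal negative charge.

And the alkene? C5 and C4 are joined by the double bond, and each has one hydrogen. C5 bears a methyl group and C4 a trifluoromethyl group, drawn trans across the double bond.

Which bonds change? Two bonds form, C8-C5 and O9-C4. C8-N3 drops to a single bond, and C5-C4 drops to a single bond.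

What is new in the product? It has a new five-membered ring, and N3 and O9 carry no formal charge in it. C5 and C4 are now stereocentres.

One level throughout, B3LYP-D3(BJ)/def2-SVP, gas phase, geometries and harmonic frequencies included; in this class two molecules meet at the saddle point; each barrier is taken from the separated molecules. To the electronic barrier is added the change in zero-point energy, the energy that a molecule's vibrations keep even at absolute zero. For this step the calculation gives 6.2 kcal/mol in electronic energy and 7.9 kcal/mol with zero-point energy: its correction is +1.7 kcal/mol. Counted over 319 of the class's steps, the correction has a median of +1.6 kcal/mol; the middle four fifths reach from +1.2 kcal/mol to +1.9 kcal/mol; the step told here lies inside that range. An estimate for a further step of the class: its electronic barrier and 1.6 kcal/mol on top, give or take 0.4 kcal/mol; at least four counted steps in five bear that out. Here: 7.8 kcal/mol by the sum, 7.9 kcal/mol by the calculation: 0.1 kcal/mol apart, inside the margin.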